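I write the step down before anything else: `c1c([C@@H]2N(N=C(C2)c2noc(n2)[C:8](=O)[O-:3])c2ccccc2)ccc(c1)Cl.c1cc(ccc1[CH2:2][Br:5])F>>c1(ccc([C@H]2CC(c3nc(on3)[C:8]([O:3][CH2:2]c3ccc(F)cc3)=O)=NN2c2ccccc2)cc1)Cl.[Br-:5]`. The forecaster pictured O3 attacking C2 from the back with Br5 leaving. In kind, the step is a halide displacement at carbon by a carboxylate.

Now I read the drawing myself. O3 is bonded to C8. C8 is bonded to a five-membered ring with two nitrogens and one oxygen. C2 is the methylene carbon of the fluorobenzyl bromide. That carbon bears Br5 and a benzene ring that carries fluorine. Two bonds change on the drawing: O3-C2 forms and C2-Br5 breaks. The negative charge stands on O3 in the reactants and on bromide in the products.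

The forecaster reasoned that the electron-poor ring would draw charge away from the carboxylate. It reasoned that this would make a much weaker nucleophile than a simple alkyl carboxylate. Bromide should be a good leaving group, but the forecaster judged that the driving force would be small. The benzene ring should help because it could overlap with a p-like orbital at C2. The forecaster assumed that the anion would begin bound close to the other reactant. It reasoned that this well would raise the barrier. It concluded that the barrier should lie above that of a strongly basic oxygen anion and below that of a difficult displacement. The forecaster reasoned that a weak nucleophile and a small driving force would give a fairly central transition state. It thought that a benzylic carbon would make that transition state somewhat loose. It expected C2-Br5 to be stretched and O3-C2 to lie beyond its final length.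

I fix those expectations and turn to the calculation. Both geometries and energies were produced by OrbMol v2 (a neural network potential). Values are gas-phase electronic energy, measured from the complex of the two partners, unless noted.

Now the climb itself. The calculation yields a 22.3 kcal/mol barrier. The blind guess of 14.0 kcal/mol for the barrier lay 8.3 kcal/mol too low. The barrier comes from a single starting conformer.

I move on to the bonds. GFN2-xTB provided charges and Wiberg bond orders. The saddle point carries a bond order of 0.34 for O3-C2 at the transition state and a bond order of 0.42 for C2-Br5. Beside them stands a bond order of 1.38 for C8-O3.

The bromine side gets my attention next. Here I find C2-Br5 of length 1.97 Å at the start of the path and C2-Br5 measuring 2.62 Å in the transition structure. The guess of 2.40 Å for C2-Br5 lay 0.22 Å too short.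

On the oxygen side the optimised structures show an O3-C2 separation of 1.46 Å at the path's product end and O3-C2 measuring 1.97 Å in the transition structure. The guess of 2.02 Å for O3-C2 turned out 0.05 Å too long. The potential aims to copy ωB97M-V/def2-TZVPD.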